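Reading the reactant `COC[C@:8]1(C)[CH2:7][C:2](=O)[O:4]1`: the ring carbon C8 bears a methyl group and a methoxymethyl group, the ring methylene C7 bears only hydrogens, and C2 is the carbonyl carbon, joined to C7 and to the ring oxygen O4. The reaction as drawn: `COC[C@:8]1(C)[CH2:7][C:2](=O)[O:4]1>>COC[C:8](C)=[CH2:7].O=[C:2]=[O:4]`. The step drawn here, read from left to right, is a loss of carbon dioxide from a beta-lactone ([2+2] cycloreversion to an alkene). The left side is one molecule, a four-membered ring of three carbons and one oxygen. The right side is two molecules, the alkene `[CH2:7]=[C:8](C)COC` and carbon dioxide `O=[C:2]=[O:4]`. C7-C2 breaks and C8-O4 breaks. C7-C8 rises to a double bond, with C7 as the terminal methylene of the alkene. O4-C2 rises to a double bond, and the carbonyl oxygen on C2 supplies the other oxygen of carbon dioxide. No bond joins atoms that were unbonded on the left side. C8 is a drawn stereocentre in the reactant and an alkene carbon with no stereo mark in the product. The two reaction energies told here are taken between the separate, relaxed molecules of the two sides, as the product side's energy less the reactant side's; the class is one in which one molecule becomes two; a single level serves throughout, B3LYP-D3(BJ)/def2-SVP in the gas phase, for geometries and harmonic frequencies too. In electronic energy the reaction energy is -5.0 kcal/mol, with zero-point energy -8.1 kcal/mol: this step's correction comes to -3.1 kcal/mol. The correction is a change in zero-point energy, the energy that every vibration keeps even at absolute zero: two molecules made from one have fewer vibrations together than the one had. Class aside, over 8,144 computed steps in which one molecule becomes two, none larger than 24 non-hydrogen atoms, the corrections centre on a median of -3.8 kcal/mol, with four in five between -5.0 kcal/mol and -2.4 kcal/mol; for a step whose class is not counted, that gives: electronic reaction energy less 3.8 kcal/mol, margin 1.4 kcal/mol. In this class by itself 172 steps are counted: a median correction of -2.6 kcal/mol, with four in five from -3.2 kcal/mol to -2.3 kcal/mol; the step told here stands inside that range. For a further step of the class: take 2.6 kcal/mol off its electronic reaction energy to obtain the one with zero-point energy; margin 0.6 kcal/mol, as far as that range reaches from the median; what the margin covers is the correction's spread, not the error of a reaction energy. On this step, by the count of molecules alone, -5.0 kcal/mol less 3.8 kcal/mol gives -8.8 kcal/mol, 0.7 kcal/mol from the computed -8.1 kcal/mol: inside the count's margin of 1.4 kcal/mol. Worked with the class's median, -5.0 kcal/mol less 2.6 kcal/mol comes to -7.6 kcal/mol, 0.5 kcal/mol from the computed -8.1 kcal/mol, inside the class's margin of 0.6 kcal/mol; on this step the class's rule is the closer of the two.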